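Notes on this one, for later. The forecaster saw the structures and the bonds that change, with no number of the calculation in front of it. The step as drawn: `C[N+:8](=[CH2:4])[CH2-:2].COC(=O)C[C:9](C)=[CH2:1]>>COC(=O)C[C@:9]1(C)[CH2:2][N:8](C)[CH2:4][CH2:1]1`. The step drawn here, read from left to right, is a 1,3-dipolar cycloaddition of an azomethine ylide to an alkene. In these notes, partner A is `[CH2:4]=[N+:8]([CH2-:2])C`, which bears C2, C4 and N8, and partner B is `[CH2:1]=[C:9](C)CC(=O)OC`, which bears C1 and C9.

Reading the drawing first. C2 and C4 both sit on N8, which also carries a methyl group and the formal positive charge. C2 carries the formal negative charge, and C4 is double-bonded to N8. In partner B, C1 is the terminal methylene carbon, double-bonded to C9. C9 carries a methyl group and a methylene that leads to the ester group. Two bonds form, C4-C1 and C2-C9, and they close a ring of five atoms with N8 in it. C4-N8 and C1-C9 drop to single bonds.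

The forecaster judged partner A a high-energy, very reactive dipole, with only a methyl on nitrogen and no stabilizing group on either end. It thought partner B essentially unactivated, with the ester group one carbon away and out of conjugation. The forecaster reasoned that two new sigma bonds would replace two pi bonds and that the charge separation in the dipole would be neutralized. It expected a strongly exothermic step from that. The forecaster argued that the two forming bonds should differ. The forecaster thought the methyl and the ester-bearing methylene on C9 would get in the way of C2. It reasoned that the terminal C1 should carry developing negative charge better. It expected C4-C1 to be shorter and further along, with C2-C9 trailing it. The forecaster concluded that long forming bonds and a large release of energy should mean an early transition state. It guessed a value for each forming bond and a barrier above the complex of the two partners.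

Now the calculation. Here the path runs in one stage, through an exo saddle point with a single imaginary frequency of 259i cm-1.

Geometry comes next. At C1, the terminal carbon of partner B, the optimised structure has C4-C1 measuring 2.51 Å at the transition state. The forecast of 2.15 Å for C4-C1 turned out 0.36 Å too short. At the other end of the dipole there is C2-C9 measuring 2.50 Å. The forecast of 2.40 Å for C2-C9 turned out 0.10 Å too short, which counts as a hit. For scale, the finished ring has C4-C1 measuring 1.54 Å at the product end of the path and C2-C9 measuring 1.57 Å.

Lengths alone leave the progress of each bond open. By bond order is meant the Wiberg bond order in the IAO basis, by charge the IAO charge, at B3LYP-D3(BJ)/def2-SVP. The new bonds show C4-C1 with a bond order of 0.25 at the transition state and C2-C9 with a bond order of 0.22. The old framework shows C4-N8 with a bond order of 1.34, N8-C2 with a bond order of 1.33 and C1-C9 with a bond order of 1.65. C4-C1 has made 22% of its change in bond order, and C2-C9 has made 21% of its change in bond order. C4-C1 and C2-C9 are about equally far along at the transition state, with a synchronicity of 0.97 at the transition state. On average the two forming bonds stand at 22% of their change in bond order at the transition state. On the place of the saddle point along the path: the blind forecast that the transition state would be early holds: this is an early transition state.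

The flow of charge between the partners is worth keeping too. Partner A has given up 0.13 e of charge at the transition state, and partner B has taken up 0.13 e of charge at the transition state.

Now the energies. Unless something else is named, an energy here is an electronic energy at ωB97M-V/def2-TZVP on geometries from B3LYP-D3(BJ)/def2-SVP in the gas phase and a barrier is counted from the complex of the two partners. The price of bending each partner into its saddle-point shape comes first: the electronic distortion energy of partner A at B3LYP-D3(BJ)/def2-SVP in the gas phase, 5.0 kcal/mol, and that of partner B, 5.3 kcal/mol, are about the same. Against that stands an electronic interaction energy of -12.8 kcal/mol between the two distorted partners at the transition state at B3LYP-D3(BJ)/def2-SVP in the gas phase. Across the whole path the calculation gives a -65.7 kcal/mol reaction energy between the minima at the two ends of the path, in electronic energy at ωB97M-V/def2-TZVP//B3LYP-D3(BJ)/def2-SVP in the gas phase. The height of the pass itself is a barrier that comes to 4.5 kcal/mol above the complex of the two partners, in electronic energy at ωB97M-V/def2-TZVP//B3LYP-D3(BJ)/def2-SVP in the gas phase. The blind forecast of 12.0 kcal/mol for the barrier in electronic energy above the complex of the two partners at ωB97M-V/def2-TZVP//B3LYP-D3(BJ)/def2-SVP in the gas phase turned out 7.5 kcal/mol too high.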